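In `N[C@H:4]1[CH:6]=[CH:8][CH2:1]1>>N/[CH:4]=[CH:6]\[CH:8]=[CH2:1]`, the one group other than hydrogen on the reacting carbons is an amino group, and it stands on C4. C4 also carries one hydrogen and is drawn as a stereocentre. Its two carbon neighbours are C6, which carries one hydrogen, and C1, a methylene carbon with two hydrogens and no other group. C8 carries one hydrogen and is joined to both C6 and C1. The amino group thus sits directly on one end of the bond that breaks, while the other end of that bond, C1, bears hydrogens alone. Apart from the amino nitrogen, the molecule holds only carbon and hydrogen.

The reactant is a four-membered carbocycle, with the ring running through C4, C6, C8 and C1 and a double bond between C6 and C8. The product is an open chain of the same four carbons, in the order C4, C6, C8, C1, with double bonds between C4 and C6 and between C8 and C1. The amino group stays on C4, now at one terminus of the chain, and C1 is a methylene group at the other terminus.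

As drawn, from left to right, this step is an electrocyclic ring opening of a cyclobutene.

Read atom by atom, the change touches each bond among the four carbons. C4-C1 breaks, and this one cut turns the ring into the chain. C4-C6 rises to a double bond. C8-C1 rises to a double bond. C6-C8 drops to a single bond. Every hydrogen stays on the carbon that carries it on the left, and the carbon-nitrogen bond at C4 stands on both sides of the arrow. C4 is a stereocentre on the left and a doubly bonded carbon on the right. The product is drawn with the amino group and C8 on the same side of the double bond between C4 and C6.

At B3LYP-D3(BJ)/def2-SVP in the gas phase: electronic energies, counted from the minimum at the reactant end of the path; a bond's progress is the share made of its change in Wiberg bond order between the path's two ends. The step has a barrier of 36.0 kcal/mol and a reaction energy of -18.5 kcal/mol. The saddle point has C4-C1 at 2.24 Å (bond order 0.52). There the breaking bond has come 50% of its way; in its class, 210 steps computed alike, the median is 45% and eight of ten lie between 41% and 49%: this step lies at the upper edge of that span, within a point of its end. Cut in two at their median reaction energy, -9.5 kcal/mol, these steps part so: the more downhill half has its saddle points at a median of 46%, the other half at 43%: 3 points apart, the more downhill half the further along, but step by step no tie bears it out (a correlation of +0.08 between reaction energy and progress): in this class the two halves do not part clearly; this step is of the more downhill half. Beside two other classes computed alike, from the most downhill on, each with its median reaction energy and the median of how far the bonds have come at its saddle points: a 1,3-dipolar cycloaddition of an azomethine imine to an alkene, 120 steps: -37.5 kcal/mol, 31%; a transfer of two hydrogens from an amine borane to an imine, 36 steps: -19.1 kcal/mol, 38%; this step's class, 210 steps: -9.5 kcal/mol, 45%. Eight of ten or more of the steps of this step's class keep within 4 points of its median; allow for as much on a next step of the class.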